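The forecaster could see the structures, the bonds that change, the level of theory and the medium, and it could see no number of the calculation. The reaction as drawn is `CC(C)C[Se:7]C.C[C:2](=[O:1])[O:5][OH:4]>>CC(C)C[Se@@:7](C)=[O:4].C[C:2]([OH:1])=[O:5]`. The step drawn here, read from left to right, is an oxidation of a selenide to the selenoxide by a peracid. Partner A is `C[Se:7]CC(C)C`, which bears Se7, and partner B is `C[C:2](=[O:1])[O:5][OH:4]`, which bears O1, C2, O4, O5 and H4. In partner A, Se7 is bonded to two carbons, one of a methyl group and one of an isobutyl group, and the branch point of the isobutyl group stands one carbon away from Se7. In partner B, a methyl group sits on C2, C2 carries O1 as a carbonyl oxygen, O5 joins C2 to O4, and O4 bears H4. No ring is drawn in either reactant, and neither carries a formal charge. Two bonds form, Se7-O4 and H4-O1, and two bonds break, O4-H4 and O4-O5. O4 passes from the peroxide unit to selenium, where it ends as the selenoxide oxygen, and H4 passes from O4 to O1 of the same acyl group. On the acyl side, C2-O1 drops to a single bond and O5-C2 rises to a double bond, and the leaving fragment is the neutral acid. The product is drawn with a defined configuration at Se7.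

The forecaster pictured the lone pair on Se7 attacking O4 along the axis of the O4-O5 bond. It reasoned that the two alkyl groups on Se7 would raise the energy of that lone pair. It thought that the acetyl group would make the peroxide oxygen electrophilic. The forecaster judged the selenide to be a very good nucleophile. It concluded that the transition state should come early along the oxygen transfer. The O4-O5 bond should then be only modestly stretched at that point. The forecaster thought that the proton shift would trail the heavy-atom reorganization. H4 should then be displaced only slightly from O4 toward O1, and O4-H4 should stay close to a normal hydroxyl bond. The electronic barrier should be low, but the free energy barrier should carry the entropic cost of bringing two molecules together. The forecaster reasoned from these two terms toward its figure for the barrier.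

Unless something else is named, an energy here is a free energy (low modes after Grimme, 1 M) at B3LYP-D3(BJ)/def2-TZVP on geometries from B3LYP-D3(BJ)/def2-SVP in the gas phase, and a barrier is counted from the separated molecules. Between the frontier orbitals of the two partners, the gap from the HOMO of partner B to the LUMO of partner A at B3LYP-D3(BJ)/def2-SVP, 8.2 eV, is larger than the gap from the HOMO of partner A to the LUMO of partner B at B3LYP-D3(BJ)/def2-SVP, 5.1 eV. The path runs in one stage. For the step as a whole, the calculation places a reaction energy in free energy (low modes after Grimme, 1 M) between the separate, relaxed molecules of the two sides at B3LYP-D3(BJ)/def2-TZVP//B3LYP-D3(BJ)/def2-SVP in the gas phase that comes to -32.2 kcal/mol. The climb to the transition state is a barrier of 12.8 kcal/mol in free energy (low modes after Grimme, 1 M) above the separated molecules at B3LYP-D3(BJ)/def2-TZVP//B3LYP-D3(BJ)/def2-SVP in the gas phase. The blind forecast of 18.0 kcal/mol for the barrier in free energy (low modes after Grimme, 1 M) above the separated molecules at B3LYP-D3(BJ)/def2-TZVP//B3LYP-D3(BJ)/def2-SVP in the gas phase came out 5.2 kcal/mol too high. Turning to the cost of reshaping each partner, the electronic distortion energy of partner A at B3LYP-D3(BJ)/def2-SVP in the gas phase, 1.6 kcal/mol, is smaller than that of partner B, 19.4 kcal/mol. Set against this distortion stands an electronic interaction energy of -20.4 kcal/mol between the two distorted partners at the transition state at B3LYP-D3(BJ)/def2-SVP in the gas phase.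

The peroxide bond begins with an O4-O5 distance of 1.43 Å at the reactant end of the path and reaches an O4-O5 distance of 1.76 Å at the transition state. The forecast of 1.82 Å for O4-O5 came out 0.06 Å too long, which counts as a hit. The hydroxyl bond of partner B begins with an O4-H4 distance of 1.00 Å at the reactant end of the path and reaches an O4-H4 distance of 1.00 Å at the transition state. The forecast of 1.03 Å for O4-H4 came out 0.03 Å too long, which counts as a hit. The two bonds being made stand at an Se7-O4 distance of 2.33 Å and an H4-O1 distance of 1.73 Å. The finished bonds show an Se7-O4 distance of 1.68 Å at the product end of the path and an H4-O1 distance of 1.03 Å.

Bond orders are Wiberg bond orders in the IAO basis and charges are IAO charges, at B3LYP-D3(BJ)/def2-SVP. Charge passes between the partners: partner A has given up 0.38 e of charge at the transition state, and partner B has taken up 0.38 e of charge at the transition state. On selenium the reactant end has Se7 with a charge of 0.13 e at the reactant end of the path, and the transition state has Se7 with a charge of 0.40 e at the transition state. The peroxide oxygen on C2 offers a second pair: O5 with a charge of -0.16 e at the reactant end of the path and O5 with a charge of -0.31 e at the transition state. In the sequence of events, along the path Se7-O4 changes before O4-H4, and along the path H4-O1 and O4-H4 change together. Pair by pair, the bond order of H4-O1 at the transition state, 0.11, is smaller than that of Se7-O4, 0.38, and the bond order of O4-H4 at the transition state, 0.74, is larger than that of O4-O5, 0.57. Expressed as progress, Se7-O4 stands at 33% of its change in bond order at the transition state, and O4-O5 stands at 41% of its change in bond order. On the hydrogen side, H4-O1 stands at 10% of its change in bond order, and O4-H4 stands at 2% of its change in bond order. On average the four forming and breaking bonds stand at 21% of their change in bond order. The blind forecast that the transition state would be early holds: this is an early transition state.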